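Let me work this through. I start at the reactant end of the path, with the two partners as drawn. The step is `COc1ccc([C:1]#[N+:4][N-:2]C)cc1.CO[C:5]#[CH:3]>>COc1ccc(-[c:1]2[n:4][n:2](C)[cH:3][c:5]2OC)cc1`.

I read the left partner. C1 bears a methoxyphenyl group. C1 is triple-bonded to N4. N4 carries the formal positive charge. N2 is bonded to N4, carries the formal negative charge and bears a methyl group. That is one partner done.

Now the right partner. C5 bears a methoxy group. C3 bears a hydrogen. C5 and C3 are joined by a triple bond. That is the other partner done.

Now the right side of the arrow. The product holds a five-membered ring. Its ring atoms are C1, N4, N2, C3 and C5. The methoxyphenyl group stays on C1, the methyl group stays on N2, and the methoxy group stays on C5. C3 keeps its hydrogen. The formal charges on N4 and N2 are gone as drawn.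

I can list the changes now. Two bonds form: C1-C5 and N2-C3. Two others are drawn differently on the two sides. C1-N4 is triple on the left and a ring bond on the right. C5-C3 is triple on the left and a ring bond on the right.

The step drawn here, read from left to right, is a 1,3-dipolar cycloaddition of a nitrile imine to an alkyne.

I fix my terms. For everything that comes, energies are given in electronic energy at B3LYP-D3(BJ)/def2-SVP in the gas phase, unless something else is named, and a barrier is counted from the complex of the two partners. For the bonds, the bond orders are of Wiberg's kind, in the IAO basis.

I look at the pairs that must join: C1 with C5, and N2 with C3. 2% into the stretch of the path in which the bonds change, the electronic energy at B3LYP-D3(BJ)/def2-SVP in the gas phase stands at 7.9 kcal/mol above the complex of the two partners; C1-C5 is 2.57 Å long (bond order 0.08), N2-C3 is 2.68 Å long (0.07).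

Where does the transition state lie? The transition state is reached at 19% of the stretch of the path in which the bonds change.

How high does it stand? The calculation gives a barrier of 9.8 kcal/mol at B3LYP-D3(BJ)/def2-SVP in the gas phase, in electronic energy, above the complex of the two partners. Beside it stands a barrier of 11.2 kcal/mol at ωB97M-V/def2-TZVP//B3LYP-D3(BJ)/def2-SVP in the gas phase, in electronic energy, above the complex of the two partners.

How far have the bond changes come at that point? Judged by how far the bond changes have come at the transition state, 15% on average (under 40% early, over 60% late), the transition state is early; the per cent of the stretch says where it lies on the way, which is another measure. Along the path the bonds change in one stage.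

Now I look at C1-C5 and N2-C3 once more. 97% into the stretch of the path in which the bonds change, the electronic energy at B3LYP-D3(BJ)/def2-SVP in the gas phase stands at 89.2 kcal/mol below the complex of the two partners; C1-C5 is 1.48 Å long (bond order 1.16), N2-C3 is 1.43 Å long (1.15). The point at 97% of that stretch is not the path's end: its energy stands 19.8 kcal/mol above the minimum at the product end of the path. The full path has a -109.0 kcal/mol reaction energy at B3LYP-D3(BJ)/def2-SVP in the gas phase, in electronic energy, between the minima at the two ends of the path.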